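The question is how high the barrier of the step `CC[C:4]1=[CH:1][CH:2]=[CH:7][C@:8]1(C)[C:9](=O)OC>>CC[C:4]1=[C:8](C)[C@@H:7]([C:9](=O)OC)[CH:2]=[CH:1]1` is, how long the forming and the breaking bond are at the transition state, and where on the path that transition state lies.

The forecaster reasoned that the ester carbon C9 should be a good migrating atom, since it could hold a bridging three-centre arrangement over C7 and C8 with help from its pi system. The forecaster argued that a plain alkyl group would have less of this help.

The drawing shows a ring of five carbons. C8 is the saturated ring carbon; it bears a methyl group and the ester group, and its ring neighbours are C4 and C7. C4 bears an ethyl group and is double-bonded to C1, and C7 is double-bonded to C2. In the step C9-C8 breaks and C9-C7 forms, so the ester group moves to C7, which keeps its hydrogen, and the methyl group stays on C8. C8-C4 rises to a double bond and C2-C1 rises to a double bond, while C7-C2 drops to a single bond and C1-C4 drops to a single bond.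

The step drawn here, read from left to right, is a [1,5]-sigmatropic shift of an acyl group around a cyclopentadiene ring.

The forecaster argued that the small pre-organised ring should keep the cost of the move down. It expected a barrier clearly below that of a migrating methyl group. The forecaster pictured C9 in a nearly symmetric bridge above C7 and C8. Both partial bonds should be stretched well beyond a normal single bond. The forecaster reasoned that the step should run somewhat downhill, since the ethyl and methyl groups would both end up on alkene carbons of a better conjugated diene. That should leave the forming C9-C7 bond a touch longer than the breaking C9-C8 bond. Even so, the forecaster judged the position of the transition state central.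

The calculation locates a saddle point with a single imaginary frequency of 623i cm-1. The product structure has C9-C7 measuring 1.52 Å at the product end of the path, and the saddle point has C9-C7 measuring 1.84 Å at the transition state. The forecast of 2.18 Å for C9-C7 was 0.34 Å too long. On the breaking side, the reactant structure has C9-C8 measuring 1.54 Å at the reactant end of the path, set against C9-C8 measuring 1.86 Å at the transition state. The forecast of 2.10 Å for C9-C8 was 0.24 Å too long.

Bond orders say how far each change has gone, and by bond order is meant the Wiberg bond order in the IAO basis, by charge the IAO charge, at B3LYP-D3(BJ)/def2-SVP. The saddle point has a C9-C7 bond order of 0.46 at the transition state and a C9-C8 bond order of 0.45. C9-C7 has made 48% of its change in bond order, and C9-C8 has made 51% of its change in bond order. In the ring, the same structure has a C8-C4 bond order of 1.28 and a C2-C1 bond order of 1.43. Next to these come a C7-C2 bond order of 1.34 and a C1-C4 bond order of 1.42. The two forming and breaking bonds have made 50% of their change in bond order on average. As for the position of the transition state, the blind forecast that the transition state would be central holds: this is a central transition state.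

C9-C7 at the transition state, 1.84 Å, and C9-C8, 1.86 Å, are about the same. At the transition state, C9-C8 and C9-C7 are about equally far along, and along the path C9-C8 and C9-C7 change together. The same structure shows a synchronicity of 0.96 at the transition state. The path runs in one stage. C9-C7 makes up 51% of the stretching of the two forming and breaking bonds in the imaginary mode, and C9-C8 makes up 49% of the stretching of the two forming and breaking bonds in the imaginary mode. On C9 the computed values are 0.51 e on C9 at the reactant end of the path and 0.51 e on C9 at the transition state. For C8 they are -0.02 e on C8 at the reactant end of the path and 0.00 e on C8 at the transition state.

The remaining question is the height of the barrier. For the energies, what follows is electronic energy at ωB97M-V/def2-TZVP on geometries from B3LYP-D3(BJ)/def2-SVP in the gas phase wherever nothing else is named, with each barrier counted from the minimum at the reactant end of the path. Going from the gas phase to the SMD (solvation model based on density) continuum model of acetonitrile at B3LYP-D3(BJ)/def2-SVP, in electronic energy, moves the barrier, counted from the reactant at its lowest located minimum, by 0.3 kcal/mol, which counts as about the same. Going from the gas phase to the SMD (solvation model based on density) continuum model of toluene at B3LYP-D3(BJ)/def2-SVP, in electronic energy, moves the barrier, counted from the reactant at its lowest located minimum, by 0.2 kcal/mol, which counts as about the same. With the saddle point and the minima on both sides kept as optimised at B3LYP-D3(BJ)/def2-SVP, the barrier in electronic energy above the minimum at the reactant end of the path in the gas phase comes to 27.5 kcal/mol at B3LYP-D3(BJ)/def2-SVP, 27.5 kcal/mol at B3LYP-D3(BJ)/6-31G(d), 29.2 kcal/mol at ωB97X-D/6-311+G(d,p), 28.3 kcal/mol at ωB97X-D/def2-SVP and 29.7 kcal/mol at ωB97M-V/def2-TZVP. The blind forecast of 26.0 kcal/mol for the barrier in electronic energy above the minimum at the reactant end of the path at ωB97M-V/def2-TZVP//B3LYP-D3(BJ)/def2-SVP in the gas phase was 3.7 kcal/mol too low.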